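Start with what is drawn. The reactant `c1cc(/[CH:1]=[CH:9]\[CH2:7][O:6][CH:8]=[CH2:3])ccn1` is a chain of six reacting atoms: C3, C8, O6, C7, C9 and C1. C3 is an unsubstituted methylene end of a vinyl group, and C8 links it to the ether oxygen O6. On the other side of O6 stands the methylene C7, then the alkene carbons C9 and C1. C1 carries the pyridyl ring, and the alkene is drawn cis. The product `c1cc([C@H:1]([CH2:3][CH:8]=[O:6])[CH:9]=[CH2:7])ccn1` is an aldehyde with a vinyl group, and C1 is now a stereocentre bearing the ring.

The bookkeeping is simple. C3-C1 forms and O6-C7 breaks. C8-O6 rises to a double bond, and C7-C9 rises to a double bond. C3-C8 drops to a single bond, and C9-C1 drops to a single bond. At the transition state the reacting atoms form a ring of six atoms in a chair shape.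

What would one say from the structures alone? The forecaster reasoned that this pericyclic shift would run in a single stage. It reasoned that the carbon-oxygen bond should give way ahead of the carbon-carbon bond, because the forecaster thought the breaking bond polar and weak and pictured the forming bond as still long at the top. The forecaster argued that the aryl group on the bond-forming carbon would push the cleavage further ahead, but that the shift would still be a single event. The transition state was expected to sit midway along the path. For the height, the forecaster thought the ring on C1 should stabilise the character developing there, so that the climb would be eased somewhat against an unsubstituted ether.

Now the path itself, with two conventions. To begin with, charges are IAO charges and bond orders are Wiberg bond orders in the IAO basis. Also, energies are given in electronic energy at B3LYP-D3(BJ)/def2-SVP in the gas phase, unless something else is named, and a barrier is counted from the minimum at the reactant end of the path.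

The place to look on the reactant side is the pair of ends, C3 facing C1 across the ring and O6 still tied to C7. In the calculation, 27% into the stretch of the path in which the bonds change, the electronic energy at B3LYP-D3(BJ)/def2-SVP in the gas phase stands at 25.5 kcal/mol above the minimum at the reactant end of the path; C3-C1 is 2.53 Å long (bond order 0.15), O6-C7 is 1.79 Å long (0.60).

Where is the top? On its location, the transition state lies at 41% of the stretch of the path in which the bonds change. The blind forecast that the transition state would be central holds: judged by how far the bond changes have come, the transition state is central. The climb to that point comes out as a barrier of 28.0 kcal/mol in electronic energy above the minimum at the reactant end of the path at B3LYP-D3(BJ)/def2-SVP in the gas phase. A second functional on the same geometries yields a barrier of 33.9 kcal/mol in electronic energy above the minimum at the reactant end of the path at ωB97M-V/def2-TZVP//B3LYP-D3(BJ)/def2-SVP in the gas phase. As for the height, the blind forecast of 27.0 kcal/mol for the barrier in electronic energy above the minimum at the reactant end of the path at B3LYP-D3(BJ)/def2-SVP in the gas phase was 1.0 kcal/mol too low, which counts as a hit.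

Which of the two sigma bonds moves ahead of the other? Two markers speak to that: O6-C7 reaches half of its change at 35% of the stretch of the path in which the bonds change, and C3-C1 reaches half of its change at 57% of that stretch. Regarding the sequence: the blind forecast that O6-C7 would change before C3-C1 along the path holds: along the path C3-C1 lags behind O6-C7. Turning to the number of stages, the forecast that the path would run in one stage holds: along the path the bonds change in one stage.

What remains is the product end, where the thing to check is how close C3 and C1 have come and how far O6 stands from C7. Computed there, 96% into the stretch of the path in which the bonds change, the electronic energy at B3LYP-D3(BJ)/def2-SVP in the gas phase stands at 2.2 kcal/mol above the minimum at the reactant end of the path; C3-C1 is 1.70 Å long (bond order 0.87), O6-C7 is 2.44 Å long (0.04).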